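Here is the step as drawn: `c12c(nc(-c3cc4c([nH]c(n4)-c4cc(cc(OC[CH:2]=[CH2:5])[c:1]4)O)cc3)[nH]2)cc(N2CCN(C)CC2)cc1>>c1(-c2[c:1]3c(OC[CH:2][CH2:5]3)cc(O)c2)nc2cc(-c3nc4cc(N5CCN(CC5)C)ccc4[nH]3)ccc2[nH]1`.

I read the groups around the reacting atoms. C1 is the aryl radical centre. One ring neighbour of C1 carries the allyl ether oxygen. The other ring neighbour carries the benzimidazole unit. The hydroxyl group sits para to C1. C5 is the terminal methylene of the allyl group. C2 is its neighbour, and C2 bears the methylene joined to the ether oxygen.

As drawn, the step is a six-membered ring closure by an aryl radical on an allyl group.

What has to change? C5-C1 forms. C5-C2 turns into a single bond. The product carries its radical centre on C2.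

Now, what would one expect from these structures? The forecaster reasoned that an unstabilised aryl radical should add readily to a terminal methylene. It reasoned that the forming bond should be long at the transition state. The forecaster thought that bending the tether toward C1 would cost some energy. It reasoned that the ring constraint should pull C5 and C1 slightly closer than in an unconstrained addition.

I turn to the geometry. In the reactant I read C5-C2 measuring 1.32 Å in the path's first minimum. The saddle point has C5-C1 measuring 2.34 Å at the saddle point and C5-C2 measuring 1.35 Å in the transition state. The guess of 2.30 Å for C5-C1 lay 0.04 Å too short.

Next I ask how high the step is. The origin of the structures and energies is a neural network potential, OrbMol v2. Gas-phase electronic energy is meant, measured from the reactant-side minimum. The calculation shows a barrier of 4.0 kcal/mol. The blind guess of 7.5 kcal/mol for the barrier proved 3.5 kcal/mol too high. The barrier rests on a single starting conformer.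

Where does the step end? The product has C5-C1 measuring 1.51 Å at the product end and C5-C2 measuring 1.48 Å at the product end of the path. I finish with a reaction energy that comes to -39.8 kcal/mol from one end of the path to the other. The potential was fitted to ωB97M-V in def2-TZVPD.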